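`O=C1CC[N+:6](=[CH2:1])[N-:8]1.CO[CH:7]=[CH2:4]>>CO[C@H:7]1[CH2:1][N:6]2CCC(=O)[N:8]2[CH2:4]1`

`O=C1CC[N+:6](=[CH2:1])[N-:8]1.C[CH:7]=[CH2:4]>>C[C@@H:7]1[CH2:1][N:6]2CCC(=O)[N:8]2[CH2:4]1`

Read from left to right, both reactions drawn here are of one class: each is a 1,3-dipolar cycloaddition of an azomethine imine to an alkene.

The azomethine imine is the same molecule in the methoxy member and the methyl member. It is a five-membered ring built from two adjacent nitrogens, two methylene groups and a carbonyl carbon. N6 carries the formal positive charge and a double bond out of the ring to the methylene carbon C1. N8 carries the formal negative charge and stands next to the carbonyl. The alkene in each member has a terminal methylene carbon, C4, double-bonded to C7, which bears one hydrogen and one substituent. Two bonds form, the same pair in both members: C1-C7 and N8-C4. C1-N6 drops to a single bond, and C7-C4 drops to a single bond. The one change is the group on C7: a methoxy group, joined through its oxygen, in the methoxy member, and a methyl group in the methyl member. That group sits directly on a reacting atom, one that gains a bond. Each product consists of two five-membered rings sharing a nitrogen-nitrogen bond, with the carbonyl intact. The new ring runs through C7, C1, N6, N8 and C4, and C7 is now a stereocentre still carrying its group.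

No lower barrier is named where the two lie within 1.0 kcal/mol; each structure is the one optimised at B3LYP-D3(BJ)/def2-SVP, whatever the level of its energy; a barrier means, for both members, the height above the separated molecules; electronic energy and the gas phase apply to every barrier here. Each member's transition state is the endo one; the exo paths are not compared here.

At B3LYP/def2-SVP the barrier is 18.3 kcal/mol for the methoxy member and 15.9 kcal/mol for the methyl member; the gap is 2.4 kcal/mol, and the lower barrier is the methyl member's.

At B3LYP-D3(BJ)/def2-SVP one finds a barrier of 11.0 kcal/mol for the methoxy member and of 7.9 kcal/mol for the methyl member; the methyl member's is the lower by 3.1 kcal/mol.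

From B3LYP/def2-SVP to B3LYP-D3(BJ)/def2-SVP the methoxy member's barrier moves by -7.3 kcal/mol and the methyl member's by -8.0 kcal/mol; with its sign, as the methyl member's barrier less the methoxy member's, the gap reads -2.4 kcal/mol and then -3.1 kcal/mol: a move of 0.7 kcal/mol.

Taking the counted pairs of the class together, 105 pairs of 134 reactions, the median size of a barrier's move is 9.3 kcal/mol, that of a gap's move 0.8 kcal/mol; 1.3 kcal/mol or less is the move of eight gaps in ten; of the 74 pairs whose gap is called at B3LYP/def2-SVP, the order at B3LYP-D3(BJ)/def2-SVP is the same in 65, the reverse in none and too close to call in 9; this pair is one of those counted.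

With a further pair of the class in view, what the gap is at B3LYP/def2-SVP serves as the estimate at B3LYP-D3(BJ)/def2-SVP, and eight of ten stay within 1.3 kcal/mol of that; a single barrier is another matter: its median move, 9.3 kcal/mol, is at least twice the gap's, 0.8 kcal/mol; these numbers are on the change of level alone, not on how true either level is.

With 0.7 kcal/mol, the move of this pair's gap lies within the allowance of 1.3 kcal/mol; the pair's order holds: the methyl member has the lower barrier at B3LYP/def2-SVP and at B3LYP-D3(BJ)/def2-SVP.

How often such an estimate holds was counted on some computed cases of the class; for further cases it may hold less often.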